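`C[N+:6](C)([O-:7])[CH2:4]/[CH:8]=[CH:1]/C1CC1>>C[N:6](C)[O:7][C@@H:1](C1CC1)[CH:8]=[CH2:4]`

`CCOC(=O)/[CH:1]=[CH:8]/[CH2:4][N+:6](C)(C)[O-:7]>>CCOC(=O)[C@H:1]([CH:8]=[CH2:4])[O:7][N:6](C)C`

The two reactions drawn here belong to one class: read from left to right, each is a [2,3]-Meisenheimer rearrangement of an allylic amine oxide.

The single change between the two structures is the group on C1: a cyclopropyl group in the cyclopropyl member, an ethoxycarbonyl group in the ethoxycarbonyl member. The cyclopropyl group is a saturated ring of three carbon atoms, and the ethoxycarbonyl group is an ethyl ester attached through its carbonyl carbon. Apart from this group, the two reactants are the same amine oxide. N6 bears a formal positive charge and four substituents: two methyl groups, the oxygen O7 with its formal negative charge, and the methylene carbon C4. C4 is joined to C8, and C8 stands in a trans double bond to C1. In both reactions the bond C1-O7 forms and the bond C4-N6 breaks. C1-C8 drops to a single bond, and C8-C4 rises to a double bond. C1, which carries the changed group, is thus an atom that gains a bond. Each product is a neutral molecule with no formal charges. In it, O7 links the dimethylamino nitrogen N6 to C1, and C1 also carries one hydrogen, the member's group and C8, whose double bond ends in the methylene carbon C4.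

No structure is optimised anew for the other kind of energy: geometries and harmonic frequencies are those of B3LYP-D3(BJ)/def2-SVP; all barriers here come from one level, B3LYP-D3(BJ)/def2-SVP, in the gas phase; a barrier means, for both members, the height above the reactant at its lowest located minimum; gaps of 1.0 kcal/mol or less are left uncalled; the free energies are for 298.15 K, each molecule taken as an ideal gas at 1 atm.

The barriers in electronic energy are 9.9 kcal/mol for the cyclopropyl member and 8.5 kcal/mol for the ethoxycarbonyl member: the ethoxycarbonyl member has the lower barrier, by 1.4 kcal/mol.

The cyclopropyl member comes to a barrier of 8.7 kcal/mol in free energy, the ethoxycarbonyl member to one of 7.4 kcal/mol: the two lie 1.3 kcal/mol apart, and the ethoxycarbonyl member has the lower barrier.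

From electronic energy to free energy the cyclopropyl member's barrier moves by -1.2 kcal/mol and the ethoxycarbonyl member's by -1.1 kcal/mol; the gap between the two, counted as the ethoxycarbonyl member's barrier less the cyclopropyl member's, changes from -1.4 kcal/mol to -1.3 kcal/mol, by 0.1 kcal/mol.

For the 128 pairs counted in this class, which 81 reactions make up, barriers move by 1.2 kcal/mol in the median, gaps by 0.5 kcal/mol, each taken without its sign; in eight of ten pairs the gap moves by 0.9 kcal/mol at most; 64 of the pairs have a gap that is called in electronic energy: in free energy the order is kept in 54 of these, turned round in none and too close to call in 10; the class's count takes in this pair too.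

For a further pair of this class, the gap in free energy is usually found within 0.9 kcal/mol of the gap in electronic energy; the barriers themselves move at least twice as far: 1.2 kcal/mol in the median against 0.5 kcal/mol; the 0.9 kcal/mol comes from the spread of the gaps' moves and says nothing of the error of the harmonic treatment.

For this pair the gap's move is 0.1 kcal/mol: within the 0.9 kcal/mol that covers eight cases of ten; the order of the two holds, with the ethoxycarbonyl member the lower in electronic energy as in free energy.

How often such an estimate holds was counted on some computed cases of the class; for further cases it may hold less often.

Outside that comparison, on the same geometries, the more reliable ωB97M-V/def2-TZVP gives electronic barriers of 20.1 kcal/mol for the cyclopropyl member and 20.5 kcal/mol for the ethoxycarbonyl member. By those values the two barriers are too close to rank. In free energy, by the same corrections as above, they become 18.9 kcal/mol for the cyclopropyl member and 19.4 kcal/mol for the ethoxycarbonyl member, so there the two barriers are too close to rank.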